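`c1(cc(OC)c(c(c1)OC)OC)Nc1[o:3][c:4]2c(n1)cc[cH:1][c:2]2-[c:7]1[cH:6]ccc[c:9]1[O:5]C`

A: The core is a benzene ring fused to a five-membered oxazole ring, with O3 of that oxazole ring bonded to C4. A methoxyphenyl ring joins the benzene part through C7-C2, and an amine nitrogen links the oxazole carbon between the ring nitrogen and O3 to a trimethoxyphenyl ring.

B: The drawing: `c1(cc(OC)c(c(c1)OC)OC)Nc1[o:3][c:4]2c(n1)cc[cH:1][c:2]2-[c:7]1[cH:6]ccc[c:9]1[O:5]C`. The moving part is C7-C2, with the ring on C7 turning against the fused core.

A: The step is a turn about the bond between two aromatic rings, through the plane.

B: Of the four atoms beside the axis, C9 bears a methoxy group, C6 bears a hydrogen, C4 belongs to a fused ring and C1 bears a hydrogen.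

A: Energies and geometries were computed with a neural network potential named OrbMol v2.

B: The forecaster, with only the drawing and the motion, read an ordinary biaryl with one real ortho substituent, O5 on C9. The methoxy methyl was taken to point away from the axis, leaving O5 itself to press on H1, while the five-membered ring splayed O3 outward. Weak overlap between the rings seemed to pull only gently towards flatness, and a clear twist was forecast at the start. In the flat form the forecaster weighed a tight contact of O5 with H1, partly eased by weak attraction, and judged H6 facing C4 and O3 mildly favourable. This looked the kinder of the two flat forms, as the other one set the two oxygens against each other. Opening bond angles and a methoxy group needing no large turn suggested a barrier only modestly above that of plain biphenyl. The distant anilino and trimethoxy groups were given no part.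

A: Now the calculation, beginning with the geometry. At the transition state C9 faces C1 and C6 faces C4. The angle between the two ring planes is about 50° before the turn, 0° at the saddle point and about 50° after the turn.

B: The guess of 52° for the twist at the start was about 2° too wide.

A: The contacts come next. Where C9 passes C1, the nearest approach is O5···H1 at 2.01 Å. At the saddle point, where C6 meets C4, H6···O3 is down to 2.03 Å.

B: The frame around the axis follows. C7-C2 is 1.48 Å before the turn, 1.50 Å in the transition state and 1.48 Å after the turn. The angle C9-C7-C2 reads 125° at the saddle point, against 121° before the turn and 122° after the turn. The dihedral angle C9-C7-C2-C4 is 180° at the transition state.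

A: Gas-phase electronic energy is meant, measured from the first minimum, save where noted. The profile holds a climb of 5.2 kcal/mol in electronic energy to the saddle point and a barrier of 6.4 kcal/mol in free energy at 298 K, low modes after Grimme. The path started from one initial conformer.

B: For the barrier in electronic energy the forecast was 4.0 kcal/mol, 1.2 kcal/mol too low.

A: The potential stands in for ωB97M-V/def2-TZVPD.

B: The end lies at 0.0 kcal/mol in electronic energy against the start, which counts as level. The free energy of the step at 298 K comes to 0.1 kcal/mol.

A: Only this passage was computed, not the one that brings C9 past C4.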